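In the step `C[C@H:7]1[CH:4]=[C:8](c2ccc(C(F)(F)F)cc2)[CH2:9][C:5](=O)[O:6]1>>C/[CH:7]=[CH:4]/[C:8](c1ccc(C(F)(F)F)cc1)=[CH2:9].O=[C:5]=[O:6]`, which bonds change, and where does its barrier stand among the steps of its class? The step drawn here, read from left to right, is a retro-hetero-Diels-Alder loss of carbon dioxide from a 3,6-dihydro-2-pyranone to a diene. C9-C5 and C7-O6 have to break, and no new bond between separate atoms has to be made. Four bonds change their order: C9-C8 rises to a double bond, C4-C7 rises to a double bond, O6-C5 rises to a double bond, and C8-C4 drops to a single bond. The reactant is a six-membered ring of C7, C4, C8, C9, C5 and O6, a cyclic ester in which C5 carries the carbonyl oxygen and O6 is the ring oxygen. C5 is bonded to C9 and O6 in the ring. C7 is a stereocentre with one hydrogen and a methyl group, and it is bonded to O6 and C4. C4 bears one hydrogen and shares the ring double bond with C8. C8 carries the aryl group, a benzene ring with a trifluoromethyl group para to C8. C9 is a methylene group between C8 and C5. The methyl group, the aryl group and the carbonyl oxygen stand outside the ring. The step opens this ring and gives two molecules. One is carbon dioxide, in which C5 bears two double bonds to oxygen, one of them to O6. The other is an open-chain conjugated diene: C9 is now a terminal methylene group double-bonded to C8, which keeps the aryl group, and C4 and C7 share a double bond, drawn with the methyl group on C7 and C8 on C4 trans to each other. The stereocentre at C7 is gone. The geometries come from B3LYP-D3(BJ)/def2-SVP; the barriers, electronic energies in the gas phase, count from the reactant at its lowest located minimum. This step's barrier reads 40.0 kcal/mol at M06-2X/def2-TZVP and 38.3 kcal/mol at ωB97M-V/def2-TZVP, a move by -1.7 kcal/mol. Eight of ten of the 476 steps of its class computed alike show a move between -1.8 kcal/mol and -0.9 kcal/mol, with a median of -1.4 kcal/mol: this step lies inside that span. A next step of this class computed alike: its barrier at M06-2X/def2-TZVP plus the class's median, give or take 0.5 kcal/mol, is what to expect at ωB97M-V/def2-TZVP: it held in eight of ten or more of these steps. For this step too the sum came within the allowance: 38.6 kcal/mol, 0.3 kcal/mol from its barrier at ωB97M-V/def2-TZVP.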